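In `Clc1cccc([C@H:1]([O:8][CH:7]=[CH2:9])[CH:4]=[CH2:5])c1` the carbon C1 carries four different neighbours: a hydrogen, the meta-chlorophenyl ring, the ether oxygen O8 and the vinyl group made of C4 and C5. On its other side O8 is bonded to C7, which is doubly bonded to the terminal methylene C9. Read along the chain, the six atoms C5, C4, C1, O8, C7 and C9 make up an allyl vinyl ether, with a terminal methylene at each end. The product `Clc1cccc(/[CH:1]=[CH:4]/[CH2:5][CH2:9][CH:7]=[O:8])c1` keeps the same atoms in another connectivity. C9-C5 forms, and O8-C1 breaks. C7-O8 rises to a double bond and becomes the aldehyde carbonyl, while C1-C4 rises to a double bond next to the aryl ring. C9-C7 drops to a single bond, and C4-C5 drops to a single bond as well. The chlorine sits on the ring, away from every reacting atom, and the stereocentre at C1 disappears when C1 turns into an alkene carbon. At the located saddle point the reacting atoms form a ring of six atoms, in a boat shape.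

How high does this saddle point lie? The question has several parts: from which minimum is the height counted, with which level of theory is the energy evaluated, and in which medium? A convention comes first: energies are given in electronic energy at ωB97M-V/def2-TZVP//B3LYP-D3(BJ)/def2-SVP in the gas phase, unless something else is named, and a barrier is counted from the reactant at its lowest located minimum. On that convention the rearrangement has a barrier in electronic energy above the reactant at its lowest located minimum at ωB97M-V/def2-TZVP//B3LYP-D3(BJ)/def2-SVP in the gas phase that comes to 35.6 kcal/mol.

The starting point of the count can be moved. Followed back from the saddle point, the path ends in a minimum of its own. The same saddle point then shows a barrier in electronic energy above the minimum at the reactant end of the path at ωB97M-V/def2-TZVP//B3LYP-D3(BJ)/def2-SVP in the gas phase that comes to 34.6 kcal/mol.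

What do other levels give on unchanged geometries? Side by side, the barrier in electronic energy above the reactant at its lowest located minimum in the gas phase, always with the saddle point and the minima on both sides as optimised at B3LYP-D3(BJ)/def2-SVP, comes to 27.9 kcal/mol at B3LYP-D3(BJ)/def2-SVP, 26.6 kcal/mol at B3LYP-D3(BJ)/6-31G(d), 36.5 kcal/mol at M06-2X/6-311+G(d,p) and 35.6 kcal/mol at ωB97M-V/def2-TZVP. Expressed as shifts, set against B3LYP-D3(BJ)/def2-SVP, B3LYP-D3(BJ)/6-31G(d)//B3LYP-D3(BJ)/def2-SVP lowers the barrier, counted from the reactant at its lowest located minimum, by 1.3 kcal/mol, both in electronic energy in the gas phase. In the other direction, set against B3LYP-D3(BJ)/def2-SVP, M06-2X/6-311+G(d,p)//B3LYP-D3(BJ)/def2-SVP raises the barrier, counted from the reactant at its lowest located minimum, by 8.6 kcal/mol, both in electronic energy in the gas phase.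

The medium remains. For toluene, going from the gas phase to a conductor-like polarizable continuum model of toluene at B3LYP-D3(BJ)/def2-SVP, in electronic energy, lowers the barrier, counted from the reactant at its lowest located minimum, by 1.1 kcal/mol. With the second model of that solvent, going from the gas phase to the SMD (solvation model based on density) continuum model of toluene at B3LYP-D3(BJ)/def2-SVP, in electronic energy, lowers the barrier, counted from the reactant at its lowest located minimum, by 1.5 kcal/mol. For acetonitrile, going from the gas phase to a conductor-like polarizable continuum model of acetonitrile at B3LYP-D3(BJ)/def2-SVP, in electronic energy, lowers the barrier, counted from the reactant at its lowest located minimum, by 2.2 kcal/mol. Finally, going from the gas phase to the SMD (solvation model based on density) continuum model of acetonitrile at B3LYP-D3(BJ)/def2-SVP, in electronic energy, lowers the barrier, counted from the reactant at its lowest located minimum, by 2.2 kcal/mol.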